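Read the two reactants as drawn. The first, `C/[CH:4]=[CH:8]/O`, has a double bond between C4 and C8; C4 bears a methyl group and C8 bears a hydroxyl group. The second, `O[C:1]#[N:6]`, has a triple bond between C1 and N6, with a hydroxyl group on C1 and nothing but the triple bond on N6. The product, `C[CH:4]1[C:1](O)=[N:6][CH:8]1O`, is a ring of four atoms made of exactly these four centres. Two new bonds are needed. C4-C1 forms, and C8-N6 forms. In the drawings the alkene bond C8-C4 drops to a single bond, and the triple bond between C1 and N6 is a double bond in the ring. The reacting atoms at the saddle point form a ring of four atoms as well.

What would one expect from these drawings alone? The forecaster reasoned that a four-centre addition of this kind has no easy even-handed arrangement, so that one new bond should be developed while the other is only beginning. The forecaster argued that the hydroxyl group on C8 pushes electron density onto C4, and that the methyl group should add a little to this, though the latter is probably mistaken, as a methyl group on C4 tends to push the π density towards C8. It reasoned that C1 should be the electrophilic centre, and that N6 should collect negative charge as the triple bond is attacked. The forecaster concluded that the carbon-carbon contact would be the closer one and that the carbon-nitrogen contact would be the looser one. For the barrier, the forecaster thought that a small ring, a bent triple bond and unshielded charges on N6 and C8 should make the climb costly.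

Now the geometry of the saddle point. The calculation gives 1.61 Å for C4-C1 and 2.39 Å for C8-N6 at the transition state. On the carbon-carbon distance: the forecast of 2.05 Å for C4-C1 came out 0.44 Å too long. On the carbon-nitrogen distance: the forecast of 2.40 Å for C8-N6 came out 0.01 Å too long, which counts as a hit.

How far has each bond come? A word on the measures: the bond orders are of Wiberg's kind, in the IAO basis and the charges are IAO charges, at B3LYP-D3(BJ)/def2-SVP on the data set's geometries. On the two new bonds: C4-C1 stands at 75% of its change in bond order at the transition state, and C8-N6 stands at 22% of its change in bond order. On the comparison of the two: the blind forecast that C4-C1 would be further along than C8-N6 at the transition state holds: at the transition state, C8-N6 is less advanced than C4-C1. The two old multiple bonds can be asked the same thing, and the calculation gives a C8-C4 bond order of 1.09 at the transition state and a C1-N6 bond order of 1.94. Where does the charge sit on the two atoms of the open side of the ring? The calculation finds a charge of -0.55 e on N6 and a charge of 0.26 e on C8. On the position of the saddle point between the two sides: the two forming bonds have made 48% of their change in bond order on average, and this is a central transition state.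

Only now the energies. The convention is this: what follows is electronic energy at B3LYP-D3/TZVP in the gas phase wherever nothing else is named, with each barrier counted from the separate reactants, each as the data set optimised it on its own. The RGD1 data set gives the energies, at B3LYP-D3/TZVP; ours, on the set's geometries, are the bond orders and charges, at B3LYP-D3(BJ)/def2-SVP; the set assigned the saddle point to this reaction with a trained classifier, and it reports no path followed from it at a DFT level. How high is the climb? The calculation gives a barrier in electronic energy at B3LYP-D3/TZVP in the gas phase (above the separate reactants, each as the data set optimised it on its own) that comes to 40.6 kcal/mol. On that height: the blind forecast of 31.0 kcal/mol for the barrier in electronic energy at B3LYP-D3/TZVP in the gas phase (above the separate reactants, each as the data set optimised it on its own) came out 9.6 kcal/mol too low. How do the two sides compare? The calculation gives a -19.1 kcal/mol reaction energy in electronic energy at B3LYP-D3/TZVP in the gas phase (between the molecules of the two sides, each as the data set optimised it on its own). For opening the ring again, the calculation gives a 59.7 kcal/mol reverse barrier in electronic energy at B3LYP-D3/TZVP in the gas phase (above the product as the data set optimised it on its own).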